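A methoxy group and a pyridine ring flank the reacting atoms in `C[O:9][C:4][CH2:6]c1ccncc1>>C[O:9]/[CH:4]=[CH:6]/c1ccncc1`. The step drawn here, read from left to right, is a 1,2-shift of hydrogen in a singlet carbene. The methoxy oxygen, O9, is attached to C4 and carries a methyl group as its other neighbour. The pyridine ring is a six-membered ring with one nitrogen, and it is joined to C6 through the ring carbon opposite that nitrogen. In the reactant C4 is the carbene carbon: as drawn it has two neighbours, O9 and C6, and bears no hydrogen. C6 has four neighbours: C4, the ring carbon, H6 and a second hydrogen. That second hydrogen has no label and keeps its place on C6. Both species are neutral as drawn, and neither shows a formal charge on any atom. The hydrogen that changes its partner is H6, which starts on C6 and ends on C4, the atom next to it. The H6-C6 bond breaks and the H6-C4 bond forms in the same step, and C6-C4 rises to a double bond. The O9-C4 bond is drawn single on both sides of the arrow. The methyl group and the pyridine ring are drawn alike on both sides too, and neither bears a label in the reaction. The new feature of the product is its carbon-carbon double bond: C4 now bears the former H6 and O9, and C6 bears the pyridine ring and its one remaining hydrogen. Gas phase, electronic energies, barriers from the reactant at its lowest located minimum; the geometries come from B3LYP-D3(BJ)/def2-SVP. From B3LYP-D3(BJ)/def2-SVP to B3LYP-D3(BJ)/def2-TZVP this step's barrier goes from 19.1 kcal/mol to 20.6 kcal/mol: by +1.5 kcal/mol. Among the 117 steps of its class computed alike the median move is +1.0 kcal/mol; between +0.3 kcal/mol and +1.8 kcal/mol lie eight of ten: this step lies inside that span. In eight of ten or more of these steps the class's median, added to the barrier at B3LYP-D3(BJ)/def2-SVP, gave the barrier at B3LYP-D3(BJ)/def2-TZVP to within 0.8 kcal/mol: on a next step of the class computed alike allow for that much. For this step too the sum came within the allowance: 20.1 kcal/mol, 0.5 kcal/mol from its barrier at B3LYP-D3(BJ)/def2-TZVP; with nothing added the two barriers lie 1.5 kcal/mol apart; this step is one of the 117 steps counted.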